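What happens when diazomethane meets this unsaturated ester, and how high is the barrier?

Begin with the ring of atoms in which the bonds change, and read it off the reaction as drawn: `[CH2:8]=[N+:7]=[N-:1].COC(=O)[C:9](CO)=[CH2:6]>>COC(=O)[C@:9]1(CO)[N:1]=[N:7][CH2:8][CH2:6]1`. As drawn, from left to right, this step is a 1,3-dipolar cycloaddition of a diazo compound to an alkene. At the saddle point the reacting atoms form a ring of five: C8, N7 and N1 from one molecule, C6 and C9 from the other.

Now take the two molecules in turn. On the left stands `[CH2:8]=[N+:7]=[N-:1]`, diazomethane, a chain of three atoms: C8 is a methylene end carrying two hydrogens, N7 is the central nitrogen with the formal positive charge, and N1 is the terminal nitrogen with the formal negative charge. Its partner, `[CH2:6]=[C:9](CO)C(=O)OC`, is an alkene with two different ends. C6 is a bare methylene end with two hydrogens. C9 bears no hydrogen; it carries a methyl ester group, attached through its carbonyl carbon, and a hydroxymethyl group.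

Two bonds form, and each joins an end of the chain to an end of the alkene. C8-C6 is a new bond between the two methylene carbons. N1-C9 is a new bond from the terminal nitrogen to the substituted alkene carbon. C8-N7 drops to a single bond, and C6-C9 drops to a single bond. N7-N1 is drawn as a double bond on both sides of the arrow.

The product, `COC(=O)[C@@:9]1(CO)[CH2:6][CH2:8][N:7]=[N:1]1`, has a new five-membered ring holding a nitrogen-nitrogen double bond, and it bears no formal charges. C9 is now a ring carbon bonded to N1 and C6, and it keeps the ester and the hydroxymethyl group.

B3LYP-D3(BJ)/def2-SVP for energies, geometries and harmonic frequencies alike, ideal gases at 298.15 K and 1 atm each; in this class two molecules meet at the saddle point, and barriers count from the separated molecules. The Gibbs free energy of activation is the electronic barrier plus the changes in zero-point energy and thermal enthalpy, plus the entropy term, which is minus the temperature times the change in entropy. In electronic energy 6.7 kcal/mol, in free energy 20.0 kcal/mol: this reaction's correction comes to +13.3 kcal/mol. The entropy term alone comes to +12.2 kcal/mol: at the saddle point two molecules move as one unit, and free motion has turned into vibration. 641 reactions of the class are counted: their median correction is +14.4 kcal/mol, and four of five run from +13.4 kcal/mol to +15.5 kcal/mol; here it lies under that range. For a further reaction of the class: its electronic barrier plus 14.4 kcal/mol, margin 1.1 kcal/mol: enough in at least four of five counted reactions. Here: 21.1 kcal/mol by the sum, 20.0 kcal/mol by the calculation: 1.1 kcal/mol apart, inside the margin; the margin is the longer of that range's two sides from the median, so a reaction beyond the end nearer the median can still lie inside it.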